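The 2-furyl member: `C/[C:7](=[CH:4]/[C:8](c1ccco1)=[O:9])[O:1][CH:6]=O>>C[C:7](/[CH:4]=[C:8](/c1ccco1)[O:9][CH:6]=O)=[O:1]`. The trifluoromethyl member: `C/[C:7](=[CH:4]/[C:8](C(F)(F)F)=[O:9])[O:1][CH:6]=O>>C[C:7](/[CH:4]=[C:8](/C(F)(F)F)[O:9][CH:6]=O)=[O:1]`. As drawn, from left to right, either reaction is a 1,5-shift of an acyl group between the two oxygens of an enol ester of a 1,3-dicarbonyl compound.

Both members share one reacting core. A methyl group stands on C7, and C7 is double-bonded to C4. C7 also carries O1, and O1 carries the formyl group, whose carbon is C6. C4 is bonded to C8, and C8 is a ketone carbon with O9 as its oxygen. In both members O9-C6 forms and O1-C6 breaks. The formyl group passes from O1 to O9. The chain between the two oxygens reorganises in the same step: C7-O1 rises to a double bond, O9-C8 drops to a single bond, C8-C4 rises to a double bond and C4-C7 drops to a single bond. The one group that is changed sits on C8. In the 2-furyl member it is a five-membered ring with one oxygen, joined through the ring carbon next to that oxygen; in the trifluoromethyl member it is a carbon bearing three fluorines. C8 gains and loses no bond partner, and it stands next to O9, the atom that takes the formyl group. The products are enol esters again: the formyl group sits on O9, C8 keeps the changed group, and C7 is a methyl ketone carbon with O1 as its oxygen.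

The numbers compared are electronic energies at B3LYP-D3(BJ)/def2-SVP; at 1.0 kcal/mol or less a gap counts as too close to call; no structure is optimised anew in the solvent model: the geometries are the gas-phase ones; the two barriers have the same kind of zero: the reactant at its lowest located minimum. The 2-furyl member's barrier stands at 10.8 kcal/mol and the trifluoromethyl member's at 12.4 kcal/mol in the gas phase; the 2-furyl member's is the lower by 1.6 kcal/mol. In a conductor-like polarizable continuum model of toluene the barrier is 10.7 kcal/mol for the 2-furyl member and 12.8 kcal/mol for the trifluoromethyl member, a gap of 2.1 kcal/mol with the 2-furyl member as the lower. Going from the gas phase to the conductor-like model of toluene, the barrier of the 2-furyl member moves by -0.1 kcal/mol, that of the trifluoromethyl member by +0.4 kcal/mol: the gap (the trifluoromethyl member's barrier less the 2-furyl member's) goes from +1.6 kcal/mol to +2.1 kcal/mol and so moves by 0.5 kcal/mol. Across 311 counted pairs of 235 reactions in this class, the sizes of the moves have these medians: 0.3 kcal/mol for a barrier, 0.2 kcal/mol for a gap; for eight of ten gaps the move is 0.5 kcal/mol or less; of the 175 pairs whose gap is called in the gas phase, the order in the conductor-like model of toluene is the same in 158, the reverse in none and too close to call in 17; the count takes in this pair too. Turning to a further pair of the class, the gap in the gas phase stands for the gap in the conductor-like model of toluene, give or take 0.5 kcal/mol in eight cases of ten; against a gap's 0.2 kcal/mol, a barrier's own median move is 0.3 kcal/mol: more, but not twice as much; none of these numbers says how accurate the continuum model is. This pair's gap moves by 0.5 kcal/mol, within the allowance of 0.5 kcal/mol; the order of the two holds, with the 2-furyl member the lower in the gas phase as in the conductor-like model of toluene.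

How often such an estimate holds was counted on some computed cases of the class; for further cases it may hold less often.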